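Begin with the groups that sit on and next to the reacting atoms, and read them straight off the drawing: `C[C:6](=[O:4])[N:5](N)[CH2:3]O>>C/[C:6]([O:4][CH2:3]O)=[N:5]\N`. A class here gathers steps in which the same bonds change; in this step a carbon-oxygen bond forms, a carbon-nitrogen bond breaks, a carbon-nitrogen single bond becomes a double bond and a carbon-oxygen double bond becomes a single bond; its fellow members are steps that start from one molecule, from two public data sets, recomputed here. The sorting looks at the changing bonds and at which of them share an atom, at nothing beyond in the molecule; the members hold up to 10 non-hydrogen atoms.

What do you have on the left? You have an amide. C6 carries a methyl group, a double bond to O4 and a single bond to N5. N5 is a nitrogen with three carbon or nitrogen neighbours: C6, an amino group and the methylene carbon C3. C3 bears a hydroxyl group, and this hydroxyl oxygen is no reacting atom. Which atoms react, then? Look at C3 and O4: they are not bonded on the left, and they are bonded on the right. The C3-O4 bond forms and the C3-N5 bond breaks, and C3 changes its partner from nitrogen to oxygen. What happens between N5 and C6? N5-C6 rises to a double bond and C6-O4 drops to a single bond. At the transition state, C3, O4, C6 and N5 make up a ring of four atoms. What is new in the product? O4 now bridges C6 and C3, and C6 bears a double bond to N5, whose only other neighbour is the amino group.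

Both barriers are electronic energies in the gas phase, counted from the minimum at the reactant end of the path, on geometries from B3LYP-D3(BJ)/def2-SVP. This step's barrier is 61.5 kcal/mol at B3LYP-D3(BJ)/def2-SVP and 65.2 kcal/mol at ωB97M-V/def2-TZVP: it moves by +3.7 kcal/mol. Its class, 122 steps computed alike, has a median of -1.3 kcal/mol for that change, with eight of ten from -2.6 kcal/mol to +2.0 kcal/mol: this step lies over the upper end of that span. Here the allowance outweighs the class's median move, -1.3 kcal/mol; for a next step computed alike expect the barrier at ωB97M-V/def2-TZVP within 3.3 kcal/mol of its barrier at B3LYP-D3(BJ)/def2-SVP plus the class's median: eight of ten or more of the counted steps lay inside. Left as it stands, this step's 61.5 kcal/mol at B3LYP-D3(BJ)/def2-SVP lies 3.7 kcal/mol from its barrier at ωB97M-V/def2-TZVP; the class's median added gives a sum of 60.2 kcal/mol, 5.0 kcal/mol away: outside the allowance; on this step the median added makes the miss larger, not smaller. This step belongs to the 122 steps counted.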